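`Cl[C:4](=[CH2:6])[CH:3]=[O:5].C1C[CH:9]=[CH:2]O1>>Cl[C:4]1=[CH:3][O:5][C@@H:9]2CCO[C@@H:2]2[CH2:6]1`

`F[C:4](=[CH2:6])[CH:3]=[O:5].C1C[CH:9]=[CH:2]O1>>F[C:4]1=[CH:3][O:5][C@H:9]2CCO[C@H:2]2[CH2:6]1`

As drawn, from left to right, either reaction is a hetero-Diels-Alder reaction of a heterodiene with an alkene.

The alkene partner is the same in both reactions: dihydrofuran, a five-membered ring with one ring oxygen and a double bond between C2 and C9, where C2 is the carbon bonded to that oxygen. The heterodiene in each case is a substituted propenal. Its four-atom chain runs O5, C3, C4, C6, with a double bond between O5 and C3 and another between C4 and C6; C3 is the aldehyde carbon and C6 a methylene end. Two bonds form in both reactions: C6-C2 joins the methylene end to the alkene carbon beside the ring oxygen, and O5-C9 joins the carbonyl oxygen to the other alkene carbon. No connection between atoms breaks. C6-C4, C3-O5 and C2-C9 each drop to a single bond, and C4-C3 rises to a double bond. The one group that is changed sits on C4: the chloro member carries chlorine there, the fluoro member fluorine. C4 takes part in neither new bond; it is an inner carbon of the heterodiene, directly bonded to C6, an atom that gains a bond, and separated from O5 by C3. Each product is bicyclic: a six-membered ring of C4, C3, O5, C9, C2 and C6 is fused to the five-membered ring along C2-C9, with the halogen on the ring double bond C4-C3.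

The zero of both barriers is the separated molecules; no lower barrier is named where the two lie within 1.0 kcal/mol; both kinds of energy are computed on one set of geometries, optimised at B3LYP-D3(BJ)/def2-SVP, with the harmonic frequencies from there; the barriers are given at B3LYP-D3(BJ)/def2-SVP, in the gas phase, all of them; a free energy here means 298.15 K and an ideal gas at 1 atm for every molecule; the free energy, unlike the electronic energy, counts that two separate molecules give up free motion to reach one saddle point.

The barriers in electronic energy are 17.0 kcal/mol for the chloro member and 19.1 kcal/mol for the fluoro member: the chloro member has the lower barrier, by 2.1 kcal/mol.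

In free energy, the chloro member has a barrier of 32.0 kcal/mol and the fluoro member one of 34.1 kcal/mol: the two lie 2.1 kcal/mol apart, and the chloro member has the lower barrier.

Going from electronic energy to free energy, the barrier of the chloro member moves by +15.0 kcal/mol, that of the fluoro member by +15.0 kcal/mol: taken as the fluoro member's barrier less the chloro member's, the gap is +2.1 kcal/mol before the change and after, the same to the tenth.

Among 110 counted pairs that 138 reactions of the class form, a barrier's move has a median size of 14.5 kcal/mol, a gap's move one of 0.2 kcal/mol, and eight of ten gaps move by no more than 0.4 kcal/mol; of the 65 pairs with a called gap in electronic energy the order is the same in free energy for 64, the other way round for none and too close to call for 1; this pair is one of those counted.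

If a further pair of this class is in question, the gap in electronic energy carries over to free energy as it is, within 0.4 kcal/mol in eight cases of ten; the barriers themselves move at least twice as far: 14.5 kcal/mol in the median against 0.2 kcal/mol; how true the harmonic treatment is lies outside these numbers.

Here the gap moves by 0.0 kcal/mol, which is within the allowance of 0.4 kcal/mol; the order of the two holds, with the chloro member the lower in electronic energy as in free energy.

How often such an estimate holds was counted on some computed cases of the class; for further cases it may hold less often.

With the geometries unchanged, a better level, ωB97M-V/def2-TZVP, gives electronic barriers of 24.2 kcal/mol for the chloro member and 26.9 kcal/mol for the fluoro member.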